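`CCC/[C:10](=[C:9](\C)[CH-:5][N+:4]#[C:6]C)[CH3:1]`

Start with two bonds, H1-C1 and H1-C6, and look at them in the drawing: `CCC/[C:10](=[C:9](\C)[CH-:5][N+:4]#[C:6]C)[CH3:1]>>CCC[C:10](/[C:9](C)=[CH:5]\[N:4]=[CH:6]\C)=[CH2:1]`. H1-C1 breaks and H1-C6 forms. The step drawn here, read from left to right, is a [1,6] shift of hydrogen from a methyl group, cis to the dipole on the far carbon of the vinyl group, to the nitrile carbon of a C-vinyl nitrile ylide, giving a 2-azatriene.

What can you read from the structures before any energy comes in? In the reactant, N4 carries a formal positive charge and C5 a formal negative one. C1 is the methyl carbon on C10, and C6 is the nitrile carbon, which bears a methyl group of its own. Now walk along the chain between the two ends: C1, C10, C9, C5, N4, C6. That makes six atoms, and H1 travels from one end of the chain to the other.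

What about the bonds in between? C1-C10 rises to a double bond, C10-C9 drops to a single bond, C9-C5 rises to a double bond, and N4-C6 drops from a triple to a double bond. In the product both formal charges are gone, and C6 carries the former H1 beside its methyl group.

So what is still open? How high is the barrier? From where do you count it? What becomes of the number when you change the level? And where does the step end?

Let us fix our terms: the setting, unless another is named: electronic energy, ωB97M-V/def2-TZVP//B3LYP-D3(BJ)/def2-SVP, the gas phase, with a barrier measured from the reactant at its lowest located minimum. For this saddle point the calculation finds a barrier that comes to 14.8 kcal/mol in electronic energy above the reactant at its lowest located minimum at ωB97M-V/def2-TZVP//B3LYP-D3(BJ)/def2-SVP in the gas phase.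

Is that the only starting point you can take? Look at the reactant end of the path, which is a minimum in its own right. Counted from there, the same saddle point has a barrier that comes to 13.4 kcal/mol in electronic energy above the minimum at the reactant end of the path at ωB97M-V/def2-TZVP//B3LYP-D3(BJ)/def2-SVP in the gas phase.

Now keep the geometries and change the level. Set side by side, the barrier in electronic energy above the reactant at its lowest located minimum in the gas phase, always with the saddle point and the minima on both sides as optimised at B3LYP-D3(BJ)/def2-SVP, comes to 12.1 kcal/mol at B3LYP-D3(BJ)/def2-SVP, 14.6 kcal/mol at B3LYP/6-31G(d), 14.2 kcal/mol at ωB97X-D/def2-TZVP and 14.8 kcal/mol at ωB97M-V/def2-TZVP.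

How does each of these compare with the level of the geometry itself? Take the two comparisons one at a time. With B3LYP-D3(BJ)/def2-SVP as the reference, B3LYP/6-31G(d)//B3LYP-D3(BJ)/def2-SVP gives a barrier, counted from the reactant at its lowest located minimum, that is 2.5 kcal/mol higher, in electronic energy in the gas phase. Next, with B3LYP-D3(BJ)/def2-SVP as the reference, ωB97X-D/def2-TZVP//B3LYP-D3(BJ)/def2-SVP gives a barrier, counted from the reactant at its lowest located minimum, that is 2.1 kcal/mol higher, in electronic energy in the gas phase.

Where does the step lead? You arrive at the product `C=C(CCC)/C(C)=C\N=C\C`. The step shows a reaction energy of -19.4 kcal/mol in electronic energy between the minima at the two ends of the path at B3LYP-D3(BJ)/def2-SVP in the gas phase. The same step has a reaction energy of -24.3 kcal/mol in electronic energy between the minima at the two ends of the path at ωB97M-V/def2-TZVP//B3LYP-D3(BJ)/def2-SVP in the gas phase.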